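Here is the step on the board: `c1ccc([C:3]#[N+:6][N-:9][C:8](c2ccncc2)=[O:4])cc1>>c1ccc(-[c:3]2[o:4][c:8](-c3ccncc3)[n:9][n:6]2)cc1`. Let us read the left side atom by atom. C3 carries the phenyl ring and is triply bonded to N6, which bears a formal positive charge. N9, next along the chain, bears a formal negative charge and is joined to C8. C8 carries the pyridine ring and is doubly bonded to O4. The two ends of this chain, C3 and O4, are the atoms that meet: C3-O4 forms, and it is the one new bond in the drawing. The right side holds a five-membered ring of one oxygen, two nitrogens and two carbons, with the phenyl ring and the pyridine ring still in place. We see C3-N6 drawn triple on the left and as a ring bond on the right, and C8-O4 drawn double on the left and as a ring bond on the right.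

The step drawn here, read from left to right, is a ring closure of an N-acyl nitrile imine to a 1,3,4-oxadiazole.

Now we have some questions to put on the board. How high is the barrier to this closure? From which point do we count it? What do other levels of theory give on the same geometries? And what does a continuum solvent do to the number?

Energies are given in electronic energy at ωB97M-V/def2-TZVP//B3LYP-D3(BJ)/def2-SVP in the gas phase, unless something else is named, and a barrier is counted from the reactant at its lowest located minimum. The ring closure has a barrier in electronic energy above the reactant at its lowest located minimum at ωB97M-V/def2-TZVP//B3LYP-D3(BJ)/def2-SVP in the gas phase that comes to 5.3 kcal/mol.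

One molecule goes in, so the count runs from a minimum of that molecule. Let us also take the end of the path itself as our starting point: there the step has a barrier in electronic energy above the minimum at the reactant end of the path at ωB97M-V/def2-TZVP//B3LYP-D3(BJ)/def2-SVP in the gas phase that comes to 5.3 kcal/mol.

Next we hold the geometries still and change the method. On the geometries optimised at B3LYP-D3(BJ)/def2-SVP, the saddle point's and those of the minima on both sides, the barrier in electronic energy above the reactant at its lowest located minimum in the gas phase comes to 6.7 kcal/mol at B3LYP-D3(BJ)/def2-SVP, 8.5 kcal/mol at M06-2X/def2-TZVP, 7.3 kcal/mol at ωB97X-D/def2-SVP, 7.1 kcal/mol at ωB97X-D/def2-TZVP and 5.3 kcal/mol at ωB97M-V/def2-TZVP. Let us write each one against the level of the geometry. For the first of them, in electronic energy in the gas phase, the change from B3LYP-D3(BJ)/def2-SVP to M06-2X/def2-TZVP//B3LYP-D3(BJ)/def2-SVP raises the barrier, counted from the reactant at its lowest located minimum, by 1.8 kcal/mol. Then, in electronic energy in the gas phase, the change from B3LYP-D3(BJ)/def2-SVP to ωB97X-D/def2-SVP//B3LYP-D3(BJ)/def2-SVP moves the barrier, counted from the reactant at its lowest located minimum, by 0.6 kcal/mol, which counts as about the same. Our third entry on the board is this: in electronic energy in the gas phase, the change from B3LYP-D3(BJ)/def2-SVP to ωB97X-D/def2-TZVP//B3LYP-D3(BJ)/def2-SVP moves the barrier, counted from the reactant at its lowest located minimum, by 0.4 kcal/mol, which counts as about the same.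

Last, we surround the molecule with a continuum. Going from the gas phase to a conductor-like polarizable continuum model of acetonitrile at B3LYP-D3(BJ)/def2-SVP, in electronic energy, raises the barrier, counted from the reactant at its lowest located minimum, by 1.7 kcal/mol. With the second model for that solvent, going from the gas phase to the SMD (solvation model based on density) continuum model of acetonitrile at B3LYP-D3(BJ)/def2-SVP, in electronic energy, raises the barrier, counted from the reactant at its lowest located minimum, by 1.9 kcal/mol. Turning to the other solvent, going from the gas phase to a conductor-like polarizable continuum model of toluene at B3LYP-D3(BJ)/def2-SVP, in electronic energy, moves the barrier, counted from the reactant at its lowest located minimum, by 0.9 kcal/mol, which counts as about the same. Its second model completes the column: going from the gas phase to the SMD (solvation model based on density) continuum model of toluene at B3LYP-D3(BJ)/def2-SVP, in electronic energy, raises the barrier, counted from the reactant at its lowest located minimum, by 1.6 kcal/mol.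

Where does the step lead? The step has a reaction energy in electronic energy between the minima at the two ends of the path at ωB97M-V/def2-TZVP//B3LYP-D3(BJ)/def2-SVP in the gas phase that comes to -40.1 kcal/mol. It also shows a reaction energy in electronic energy between the minima at the two ends of the path at B3LYP-D3(BJ)/def2-SVP in the gas phase that comes to -31.6 kcal/mol.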